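Student: How close can someone come to the transition state of this ring closure when all they have is the drawn structures?

Let us begin with what the forecaster could see. It had the two reactants, the product, the list of bonds that change, and the method to be used. It had no energy, no distance and no bond order from the calculation. The reaction itself is `C/[CH:3]=[CH:4]/N.C[C:9](N)=[O:1]>>C[C:9]1(N)[O:1][CH:3](C)[CH:4]1N`, and partner A is `C/[CH:3]=[CH:4]/N`, which bears C3 and C4, and partner B is `C[C:9](N)=[O:1]`, which bears O1 and C9. Reading the drawing, C9-C4 forms and O1-C3 forms, so a four-membered ring with one oxygen atom closes. In the same step C4-C3 drops to a single bond, and C9-O1 drops to a single bond.

Now the reasoning. The forecaster argued that a thermal face-to-face union of two double bonds is orbitally disfavoured. The barrier was therefore expected to be large unless polar complementarity came to the rescue. The forecaster judged the polarity to be mismatched in this orientation, and it reasoned that each new bond would join like with like. The forecaster thought that the carbon remote from the amino group would be the nucleophilic end of the alkene, yet that this carbon is paired with the oxygen. The forecaster assumed the carbonyl carbon to be a weak electrophile, since its own nitrogen should already feed it electron density. From this it concluded that no charge-separated shortcut would be open. The forecaster pictured a four-centre saddle point with both bonds closing evenly.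

On the look of that saddle point, the forecaster reasoned that the product should lie markedly above the reactants in energy. It inferred that the transition state would be late, with both new bonds already rather short. The carbon-carbon contact was expected to be somewhat longer than the carbon-oxygen contact, since the forecaster thought the two carbons carry more substituents.

Then comes the calculation, starting with geometry. The reacting atoms form a ring of four atoms at the saddle point, and the optimised structure has a C9-C4 distance of 2.09 Å at the transition state. The forecast of 2.02 Å for C9-C4 was 0.07 Å too short, which counts as a hit. Across the ring, the other contact shows an O1-C3 distance of 1.92 Å. For this second distance, the forecast of 1.95 Å for O1-C3 was 0.03 Å too long, which counts as a hit.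

Next, the height of the climb. A word on conventions is needed here: unless something else is named, an energy here is an electronic energy at ωB97M-V/def2-TZVP on geometries from B3LYP-D3(BJ)/def2-SVP in the gas phase, and a barrier is counted from the separated molecules. On the level used for the geometry itself, one finds a barrier of 62.4 kcal/mol in electronic energy above the separated molecules at B3LYP-D3(BJ)/def2-SVP in the gas phase. The refined energy yields a barrier of 63.7 kcal/mol in electronic energy above the separated molecules at ωB97M-V/def2-TZVP//B3LYP-D3(BJ)/def2-SVP in the gas phase. On the height, then, the blind forecast of 46.0 kcal/mol for the barrier in electronic energy above the separated molecules at ωB97M-V/def2-TZVP//B3LYP-D3(BJ)/def2-SVP in the gas phase was 17.7 kcal/mol too low.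

What remains is how far the bonds have come at the saddle point. To fix terms, by bond order is meant the Wiberg bond order in the IAO basis, by charge the IAO charge, at B3LYP-D3(BJ)/def2-SVP. In the computed structure, C9-C4 has covered 40% of the way to its product bond order at the transition state, and O1-C3 has covered 39% of the way to its product bond order. As to where the saddle point lies along the path, the blind forecast that the transition state would be late does not hold: this is an early transition state.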